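A: Read the step from its structures: `COc1ccccc1-[n:2]1[n:4][n:5][c:8](C)[n:7]1>>COc1ccccc1[N-:2][N+:7]#[C:8]C.[N:4]#[N:5]`. Two bonds have to break, C8-N5 and N2-N4, and the drawing joins no new pair of atoms. In `C[C:8]#[N+:7][N-:2]c1ccccc1OC`, C8-N7 is drawn as a triple bond, and in `[N:4]#[N:5]`, N4-N5 is drawn as one too.

B: And what stays in place?

A: N2 and N7 stay bonded while the five-membered ring opens. N2 keeps its aryl group, which has the methoxy group on the neighbouring ring carbon, and C8 keeps its methyl group. In the product as drawn, N2 carries the formal negative charge and N7 the formal positive one.

B: What class of step is that?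

A: The step drawn here, read from left to right, is a loss of dinitrogen from a 2,5-disubstituted tetrazole to a nitrile imine.

B: Where was the saddle point found?

A: The saddle point and the minima on both sides were optimised at B3LYP-D3(BJ)/def2-SVP. Every other level here is a single point on those geometries.

B: Two things are open, then. How high is the barrier at that level, and how far does the number differ from level to level?

A: Let us take the shifts before the barriers. One convention comes ahead of both. Barriers are counted from the reactant at its lowest located minimum; unless something else is named they are given in electronic energy, in the gas phase, at B3LYP-D3(BJ)/def2-SVP.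

B: Begin with the dispersion term. What does it do at the geometry's own level?

A: At B3LYP-D3(BJ)/def2-SVP, in electronic energy, the D3(BJ) dispersion term moves the barrier, counted from the reactant at its lowest located minimum, by 0.1 kcal/mol, which counts as about the same.

B: Now a change of basis set alone, to B3LYP-D3(BJ)/6-31G(d)?

A: Set against B3LYP-D3(BJ)/def2-SVP, B3LYP-D3(BJ)/6-31G(d)//B3LYP-D3(BJ)/def2-SVP moves the barrier, counted from the reactant at its lowest located minimum, by 0.5 kcal/mol, which counts as about the same, both in electronic energy in the gas phase.

B: Next, another functional on that same basis set, M06-2X/6-31G(d)?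

A: Set against B3LYP-D3(BJ)/def2-SVP, M06-2X/6-31G(d)//B3LYP-D3(BJ)/def2-SVP raises the barrier, counted from the reactant at its lowest located minimum, by 9.0 kcal/mol, both in electronic energy in the gas phase.

B: And with the other basis set, M06-2X/def2-TZVP?

A: Set against B3LYP-D3(BJ)/def2-SVP, M06-2X/def2-TZVP//B3LYP-D3(BJ)/def2-SVP raises the barrier, counted from the reactant at its lowest located minimum, by 7.0 kcal/mol, both in electronic energy in the gas phase.

B: And the one level that remains?

A: Set against B3LYP-D3(BJ)/def2-SVP, ωB97X-D/def2-SVP//B3LYP-D3(BJ)/def2-SVP raises the barrier, counted from the reactant at its lowest located minimum, by 11.3 kcal/mol, both in electronic energy in the gas phase.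

B: Now the barriers themselves, in the same order of levels.

A: With the saddle point and the minima on both sides kept as optimised at B3LYP-D3(BJ)/def2-SVP, the barrier in electronic energy above the reactant at its lowest located minimum in the gas phase comes to 37.0 kcal/mol at B3LYP-D3(BJ)/def2-SVP, 37.1 kcal/mol at B3LYP/def2-SVP, 36.5 kcal/mol at B3LYP-D3(BJ)/6-31G(d), 46.0 kcal/mol at M06-2X/6-31G(d), 44.0 kcal/mol at M06-2X/def2-TZVP and 48.3 kcal/mol at ωB97X-D/def2-SVP.

B: And the energy between the two sides of the step, level by level in that order?

A: At the geometry's own level, the calculation arrives at a reaction energy of 20.0 kcal/mol in electronic energy between the separate, relaxed molecules of the two sides at B3LYP-D3(BJ)/def2-SVP in the gas phase. Next comes a reaction energy of 16.6 kcal/mol in electronic energy between the separate, relaxed molecules of the two sides at B3LYP/def2-SVP//B3LYP-D3(BJ)/def2-SVP in the gas phase. The change of basis set brings a reaction energy of 22.2 kcal/mol in electronic energy between the separate, relaxed molecules of the two sides at B3LYP-D3(BJ)/6-31G(d)//B3LYP-D3(BJ)/def2-SVP in the gas phase. Then stands a reaction energy of 24.5 kcal/mol in electronic energy between the separate, relaxed molecules of the two sides at M06-2X/6-31G(d)//B3LYP-D3(BJ)/def2-SVP in the gas phase. Beside it comes a reaction energy of 17.5 kcal/mol in electronic energy between the separate, relaxed molecules of the two sides at M06-2X/def2-TZVP//B3LYP-D3(BJ)/def2-SVP in the gas phase. The remaining level gives a reaction energy of 27.4 kcal/mol in electronic energy between the separate, relaxed molecules of the two sides at ωB97X-D/def2-SVP//B3LYP-D3(BJ)/def2-SVP in the gas phase.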